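How far have the two new bonds come when this pair reaches its transition state? I start from the drawing: `CS(=O)(=O)[N:3]=[N+:7]=[N-:2].C/[CH:4]=[CH:8]/[N+](=O)[O-]>>CS(=O)(=O)[N:3]1[N:7]=[N:2][C@@H:8]([N+](=O)[O-])[C@@H:4]1C`.

As drawn, from left to right, this step is a 1,3-dipolar cycloaddition of an azide to an alkene.

Partner A is `CS(=O)(=O)[N:3]=[N+:7]=[N-:2]`, which bears N2, N3 and N7, and partner B is `C/[CH:4]=[CH:8]/[N+](=O)[O-]`, which bears C4 and C8.

I read the ends. N3 carries the methylsulfonyl group. N2 is the terminal nitrogen at the other end of the chain, and N7 stands between them. C4 carries a methyl group. C8 carries the nitro group. So each end of the chain meets a different alkene carbon. Two bonds form: N3-C4 and N2-C8. No bond breaks as drawn. N3-N7 drops to a single bond. C4-C8 drops to a single bond. The drawn product holds a ring of five atoms, with the methyl group and the nitro group on neighbouring ring carbons and the methylsulfonyl group on a ring nitrogen.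

Three questions stay open. Which partner gives the electrons? Are the two new bonds alike at the saddle point? How high is the climb?

I take the electrons now, and I look at the frontier orbitals. The gap from the HOMO of partner A to the LUMO of partner B at B3LYP-D3(BJ)/def2-SVP, 5.8 eV, and the gap from the HOMO of partner B to the LUMO of partner A at B3LYP-D3(BJ)/def2-SVP, 5.9 eV, are about the same.

On to the saddle point. The optimised structure has 2.04 Å for N3-C4 and 2.22 Å for N2-C8 at the transition state. The product end of the path has an N3-C4 distance of 1.48 Å at the product end of the path and an N2-C8 distance of 1.48 Å.

Next I want bond orders. The charges are IAO charges and the bond orders are of Wiberg's kind, in the IAO basis, at B3LYP-D3(BJ)/def2-SVP. The bond order of N3-C4 at the transition state, 0.38, is larger than that of N2-C8, 0.32. How far has each new bond come? N3-C4 has covered 41% of the way to its product bond order at the transition state, and N2-C8 has covered 32% of the way to its product bond order. The two forming bonds have made 37% of their change in bond order on average. For the balance of the two new bonds I get a synchronicity of 0.89 at the transition state. Inside the azide chain and the alkene I read a bond order of 1.37 for N3-N7 at the transition state, a bond order of 2.16 for N7-N2 and a bond order of 1.44 for C4-C8.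

Where does this point lie between reactant and product? This is an early transition state. The path runs in one stage.

I turn to the energies now. The level is ωB97M-V/def2-TZVP//B3LYP-D3(BJ)/def2-SVP in the gas phase, the energies are given in electronic energy and a barrier is counted from the separated molecules, unless something else is named. The calculation gives a 17.0 kcal/mol barrier above the separated molecules, in electronic energy at ωB97M-V/def2-TZVP//B3LYP-D3(BJ)/def2-SVP in the gas phase. Where does the step end? The computed step closes with a reaction energy that comes to -26.6 kcal/mol between the separate, relaxed molecules of the two sides, in electronic energy at ωB97M-V/def2-TZVP//B3LYP-D3(BJ)/def2-SVP in the gas phase.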